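Question: for `O=[S@:1]1[CH2:3][CH:5]=[CH:8][C@H:4](c2ccc(Br)cc2)[O:9]1>>O=[S:1]=[O:9].Brc1ccc(/[CH:4]=[CH:8]\[CH:5]=[CH2:3])cc1`, which bonds change in this step, and how high is its barrier?

Answer: Two bonds have to be broken, C3-S1 and C4-O9, and no bond forms between atoms that were apart in the reactant. C3-C5 rises to a double bond, C8-C4 rises to a double bond and O9-S1 rises to a double bond, while C5-C8 drops to a single bond. The reactant is a ring of six atoms, read round as S1, C3, C5, C8, C4, O9, with O9 joined back to S1. S1 also carries an exocyclic oxygen, C3 is a methylene group, C5 and C8 share the one ring double bond, and C4 bears the bromophenyl group. Both stereocentres of the reactant, S1 and C4, are gone in the products.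

Cutting C3-S1 and C4-O9 splits the ring into two fragments. One is S1 with O9 and the exocyclic oxygen, which is sulfur dioxide; the other is the chain C3, C5, C8, C4 with the bromophenyl group on C4. The electron bookkeeping is a single loop: the pair of C3-S1 shifts into C3-C5, the pair of C5-C8 shifts into C8-C4, and the pair of C4-O9 shifts into O9-S1. Three pairs run round the ring, and the step is a cycloreversion. The calculation describes the transition state as endo, with the reacting atoms forming a ring of six atoms. In the diene as drawn, C8-C4 carries the bromophenyl group and C5 on the same side, and C3 is the terminal methylene.

How high is the barrier of this reorganisation? Energies are electronic, at B3LYP-D3(BJ)/def2-SVP; the barrier is counted from the minimum at the reactant end of the path; each number in a solvent rests on single points at the gas-phase geometries and is set against the gas phase; 0.5 kcal/mol or less counts as about the same. The calculation finds a barrier of 20.0 kcal/mol in the gas phase for this saddle point. In acetonitrile the conductor-like model raises the barrier by 0.2 kcal/mol and SMD raises it by 0.5 kcal/mol: both count as about the same as in the gas phase. The exocyclic oxygen stays on S1 through the whole step. In toluene the conductor-like model raises the barrier by 0.1 kcal/mol and SMD raises it by 0.2 kcal/mol: both count as about the same as in the gas phase. Acetonitrile and toluene leave the barrier about where the other does, 0.1 kcal/mol apart, both in the conductor-like model. By charge is meant the IAO charge. The labelled atoms are the six ring atoms as drawn, S1, O9, C3, C5, C8 and C4, and at them C3-S1 and C4-O9 break, C3-C5, C8-C4 and O9-S1 rise to double bonds, and C5-C8 drops to a single bond. At the transition state the labelled atoms bear about as much charge, signs aside, as at the reactant end of the path. Take 100 steps computed alike whose labelled atoms bear about as much charge, signs aside, at the transition state: acetonitrile in the conductor-like model lowers the barrier in 46 of them, leaves it about the same in 36 and raises it in 18; this step is among the 36 with about the same barrier; in SMD acetonitrile leaves this step's barrier about the same.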